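The bonds that have to be made and broken are read off the step as drawn, `O=C1CC[N+:6](=[CH2:2])[N-:3]1.CC(C)[C:1]#[C:5]C>>CC(C)[C:1]1=[C:5](C)[CH2:2][N:6]2CCC(=O)[N:3]21`. Two bonds form, C2-C5 and N3-C1. No drawn bond is lost outright: C2-N6 is double on the left and drops to a single bond, and C5-C1 is triple on the left and double on the right. The step drawn here, read from left to right, is a 1,3-dipolar cycloaddition of an azomethine imine to an alkyne.

The azomethine imine `[CH2:2]=[N+:6]1CCC(=O)[N-:3]1` is a five-membered ring. In it N6 carries the formal positive charge and the exocyclic methylene carbon C2, while N3 carries the formal negative charge and is joined to the carbonyl group of the ring. The chain C2, N6, N3 thus has one reacting atom at each end. The alkyne `C[C:5]#[C:1]C(C)C` offers two different carbons: C1 bears the isopropyl group and C5 the methyl group. As drawn, C2 meets C5 and N3 meets C1. The product `C[C:5]1=[C:1](C(C)C)[N:3]2C(=O)CC[N:6]2[CH2:2]1` holds two five-membered rings that share the two nitrogen atoms. In it C1 keeps its isopropyl group, C5 keeps its methyl group, and the carbonyl group stays on N3.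

What follows is electronic energy at B3LYP-D3(BJ)/def2-SVP in the gas phase, with each barrier counted from the complex of the two partners, wherever nothing else is named. By bond order is meant the Wiberg bond order in the IAO basis, by charge the IAO charge.

Where on the path does the transition state lie? The transition state comes at 33% of the stretch of the path in which the bonds change. The atoms to look at there are C2 with C5 and N3 with C1. The point at 33% of the stretch of the path in which the bonds change has an electronic energy at B3LYP-D3(BJ)/def2-SVP in the gas phase of 14.7 kcal/mol above the complex of the two partners, with 2.15 Å for C2-C5 (bond order 0.35), 2.40 Å for N3-C1 (0.21).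

How high is the climb? The step has a 14.7 kcal/mol barrier in electronic energy above the complex of the two partners at B3LYP-D3(BJ)/def2-SVP in the gas phase. Beside it stands a 17.7 kcal/mol barrier in electronic energy above the complex of the two partners at ωB97M-V/def2-TZVP//B3LYP-D3(BJ)/def2-SVP in the gas phase.

How far have the bonds come at the transition state? Judged by how far the bond changes have come at the transition state, 28% on average (under 40% early, over 60% late), the transition state is early; the per cent of the stretch says where it lies on the way, which is another measure.

Do the two new bonds change together or one after the other? Along the path N3-C1 lags behind C2-C5. C2-C5 is half changed at 41% of the stretch of the path in which the bonds change, and N3-C1 is half changed at 62% of that stretch. Along the path the bonds change in one stage.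

The same two pairs of atoms, C2 with C5 and N3 with C1, are worth a second look further on. The point at 97% of the stretch of the path in which the bonds change has an electronic energy at B3LYP-D3(BJ)/def2-SVP in the gas phase of 30.7 kcal/mol below the complex of the two partners, with 1.53 Å for C2-C5 (bond order 0.98), 1.54 Å for N3-C1 (0.95). The path goes on beyond the point at 97% of that stretch: the energy there is still 18.2 kcal/mol above the minimum at the product end of the path. The step as a whole has a -48.9 kcal/mol reaction energy in electronic energy between the minima at the two ends of the path at B3LYP-D3(BJ)/def2-SVP in the gas phase.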